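Let us look at one pair of molecules that can join in four ways. You start each time from the diene `Br[C:2]([CH:1]=[CH2:9])=[CH2:7]` and the nitroalkene `O=[N+]([O-])[CH:4]=[CH2:5]`. The bromine atom stands on C2, and the nitro group stands on C4. The two ends of the diene are C9 and C7; the two carbons of the alkene are C4 and C5.

What differs between the paths? One thing is which end meets which carbon. In the two para paths C9-C4 forms and C7-C5 forms, as in `Br[C:2]([CH:1]=[CH2:9])=[CH2:7].O=[N+]([O-])[CH:4]=[CH2:5]>>O=[N+]([O-])[C@H:4]1[CH2:9][CH:1]=[C:2](Br)[CH2:7][CH2:5]1`. In the two meta paths the alkene is turned round: C9-C5 forms and C7-C4 forms, which gives `O=[N+]([O-])[C@@H:4]1[CH2:5][CH2:9][CH:1]=[C:2](Br)[CH2:7]1` on the exo meta path. The other thing is the shape of the transition state, exo or endo, for each of these two ways of pairing. Every product is a ring of six carbons with one double bond, C1-C2, which rises to a double bond while C9-C1, C2-C7 and C4-C5 each drop to a single bond. In every path the reacting atoms form a ring of six atoms at the transition state.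

Here are the questions to carry along. How far have the two new bonds come at each transition state? Do they go evenly? How high is each barrier?

Before any percentage, note that the bond orders are of Wiberg's kind, in the IAO basis, at B3LYP-D3(BJ)/def2-SVP. Take the exo para path. There C9-C4 stands at 23% of its change in bond order at the transition state of the exo para path, while C7-C5 stands at 43% of its change in bond order. As for the sequence, at the transition state of the exo para path, C7-C5 is further along than C9-C4. Now turn to the exo meta path, where C9-C5 stands at 39% of its change in bond order at the transition state of the exo meta path and C7-C4 stands at 26% of its change in bond order. Next comes the endo meta path: C9-C5 stands at 39% of its change in bond order at the transition state of the endo meta path, and C7-C4 stands at 26% of its change in bond order. On the endo para path, C9-C4 stands at 24% of its change in bond order at the transition state of the endo para path, and C7-C5 stands at 42% of its change in bond order. Here too C7-C5 is further along than C9-C4 at the transition state of the endo para path. Where on the way from reactants to product do these saddle points lie? By the computed bond orders, the transition state is early in all four paths.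

How evenly do the two bonds go in each case? You can read that from one index, given in rising order of the synchronicity at the transition state: the exo para path, 0.70, and the endo para path, 0.72, about the same; the exo meta path, 0.80, and the endo meta path, 0.81, about the same.

Now the energies. A word on convention: what follows is electronic energy at ωB97M-V/def2-TZVP on geometries from B3LYP-D3(BJ)/def2-SVP in the gas phase wherever nothing else is named, with each barrier counted from the separated molecules. The exo para path has a barrier on the exo para path of 15.2 kcal/mol in electronic energy above the separated molecules at ωB97M-V/def2-TZVP//B3LYP-D3(BJ)/def2-SVP in the gas phase. The exo meta path shows a barrier on the exo meta path of 16.0 kcal/mol in electronic energy above the separated molecules at ωB97M-V/def2-TZVP//B3LYP-D3(BJ)/def2-SVP in the gas phase. The endo meta path comes to a barrier on the endo meta path of 16.4 kcal/mol in electronic energy above the separated molecules at ωB97M-V/def2-TZVP//B3LYP-D3(BJ)/def2-SVP in the gas phase. The endo para path has a barrier on the endo para path of 15.4 kcal/mol in electronic energy above the separated molecules at ωB97M-V/def2-TZVP//B3LYP-D3(BJ)/def2-SVP in the gas phase. How wide is the spread? The four values span a range of 1.2 kcal/mol between the lowest and the highest value of the barrier in electronic energy above the separated molecules at ωB97M-V/def2-TZVP//B3LYP-D3(BJ)/def2-SVP in the gas phase in the series.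

And what lies on the product side? The calculation finds, in rising order of the reaction energy in electronic energy between the separate, relaxed molecules of the two sides at ωB97M-V/def2-TZVP//B3LYP-D3(BJ)/def2-SVP in the gas phase: the endo para path, -51.7 kcal/mol, and the exo para path, -51.7 kcal/mol, and the endo meta path, -51.4 kcal/mol, and the exo meta path, -51.4 kcal/mol, about the same.

That leaves the verdict on the two para paths. Set side by side, the barrier in electronic energy above the separated molecules at ωB97M-V/def2-TZVP//B3LYP-D3(BJ)/def2-SVP in the gas phase of the endo para path and that of the exo para path lie 0.2 kcal/mol apart, which counts as about the same. On these numbers, the exo para path and the endo para path lie too close to name a winner.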